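Study note, one step. What the forecaster could see: the structures, the bonds that change, the level, the medium and what was asked. What it could not see: any number of the calculation.

The step as drawn: `CN1[CH2:7][C:4](Oc2ccccc2)=[C:8](C)[CH2:3]1>>Cn1[cH:7][c:4](Oc2ccccc2)[c:8](C)[cH:3]1.[H][H]`.

The step drawn here, read from left to right, is a loss of dihydrogen from a five-membered ring (a 1,4-elimination across the ring).

Reading the left side: the ring has five atoms, and the ring nitrogen carries a methyl group. C7 and C3 are the two saturated ring carbons flanking that nitrogen. H7 sits on C7 and H3 sits on C3. The drawn double bond is C4-C8, with the phenoxy group on C4 and a methyl group on C8. On the right stand a pyrrole ring and dihydrogen. H7-H3 forms, while H7-C7 and C3-H3 break. In the ring, C7-C4 and C8-C3 gain double-bond character and C4-C8 drops to a single bond.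

Now the forecast. The forecaster reasoned that the two hydrogens must approach each other across the ring. It argued that the carbon-hydrogen bonds must stretch a long way before the new bond begins to pay back. It judged this geometric demand to be what makes the barrier. It thought the phenoxy and methyl groups would play a minor role, because neither is bonded directly to a breaking bond. The forecaster expected the two breaking bonds to end up nearly equal. It expected H7-C7 to be marginally longer, because C7 stands next to the phenoxy-bearing carbon. The forecaster assumed a strongly downhill step. It reasoned that this would pull the transition state toward the reactant. It also reasoned that the geometric requirement would keep the carbon-hydrogen bonds stretched. It concluded that the transition state would be central.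

Now the calculation. The saddle point has a single imaginary frequency of 1618i cm-1. H7-H3 makes up 59% of the stretching of the three forming and breaking bonds in the imaginary mode.

Unless something else is named, an energy here is an electronic energy at ωB97M-V/def2-TZVP on geometries from B3LYP-D3(BJ)/def2-SVP in the gas phase, and a barrier is counted from the minimum at the reactant end of the path. How high is the climb? The calculation gives a barrier in electronic energy above the minimum at the reactant end of the path at ωB97M-V/def2-TZVP//B3LYP-D3(BJ)/def2-SVP in the gas phase that comes to 48.8 kcal/mol. The blind forecast of 43.0 kcal/mol for the barrier in electronic energy above the minimum at the reactant end of the path at ωB97M-V/def2-TZVP//B3LYP-D3(BJ)/def2-SVP in the gas phase came out 5.8 kcal/mol too low. Next to that barrier stands a reaction energy of 7.8 kcal/mol in electronic energy between the minima at the two ends of the path at ωB97M-V/def2-TZVP//B3LYP-D3(BJ)/def2-SVP in the gas phase. At this level the step is uphill in electronic energy, so the forecaster's assumption of a strongly downhill step does not hold.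

On to the geometry. The two bonds that break begin with H7-C7 measuring 1.12 Å at the reactant end of the path and C3-H3 measuring 1.12 Å. The optimised saddle point then has H7-C7 measuring 1.52 Å at the transition state. The forecast of 1.47 Å for H7-C7 came out 0.05 Å too short, which counts as a hit. For the other breaking bond, the computed value is C3-H3 measuring 1.50 Å. The forecast of 1.45 Å for C3-H3 came out 0.05 Å too short, which counts as a hit. The forming bond has H7-H3 measuring 1.12 Å, with H7-H3 measuring 0.76 Å at the product end of the path as its end point.

Next, how far each bond has come. Bond orders are Wiberg bond orders in the IAO basis and charges are IAO charges, at B3LYP-D3(BJ)/def2-SVP. The three bonds that form or break show an H7-H3 bond order of 0.40 at the transition state, an H7-C7 bond order of 0.47 and a C3-H3 bond order of 0.48. The ring bonds show a C7-C4 bond order of 1.17, a C8-C3 bond order of 1.19 and a C4-C8 bond order of 1.56. The two departing hydrogens are worth a look as well. H7 has a charge of 0.10 e on H7 at the reactant end of the path and a charge of -0.03 e on H7 at the transition state. H3 has a charge of 0.09 e on H3 at the reactant end of the path and a charge of -0.03 e on H3 at the transition state.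

H7-H3 has covered 40% of the way to its product bond order. On average the three forming and breaking bonds stand at 45% of their change in bond order. At the transition state, H7-C7 and C3-H3 are about equally far along. The blind forecast that the transition state would be central holds: this is a central transition state.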